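`CC(C)(C)[N:6]=[N+:1]=[N-:8].C1[CH:7]=[CH:3]1>>CC(C)(C)[N:6]1[N:1]=[N:8][C@@H:3]2C[C@H:7]12`

`C[Si](C)(C)C[N:6]=[N+:1]=[N-:8].C1[CH:7]=[CH:3]1>>C[Si](C)(C)C[N:6]1[N:1]=[N:8][C@H:3]2C[C@@H:7]12`

The pair shown is made of two reactions of a single class: from left to right as drawn, a 1,3-dipolar cycloaddition of an azide to an alkene each time.

The tert-butyl member and the (trimethylsilyl)methyl member have the same small ring on the left-hand side: cyclopropene, with its double bond between C7 and C3 and one methylene carbon closing the three-membered ring. Beside it, each has an azide, a chain of three nitrogens, N6, N1 and N8, with a formal plus charge on N1 and a formal minus charge on N8. Each right-hand side is one neutral molecule: a five-membered ring of N6, N1, N8, C3 and C7, which shares C3 and C7 with the three-membered ring. The new bonds are N6-C7 and N8-C3. N6-N1 drops to a single bond, and C7-C3 drops to a single bond. No bond breaks outright. The one group that changes stands on N6, an atom whose bonds change, on both sides of each reaction. In the tert-butyl member, the carbon attached to N6 carries three methyl groups. In the (trimethylsilyl)methyl member, the carbon attached to N6 is a methylene bearing a silicon atom with three methyl groups, which puts the silicon one atom away from N6.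

The four numbers rest on the structures optimised at B3LYP-D3(BJ)/def2-SVP, on which the harmonic frequencies are computed at the same level; a difference of 1.0 kcal/mol or less is too close to call; above that, the lower reaction energy is the more negative or less positive one; what is compared throughout is the reaction energy at B3LYP-D3(BJ)/def2-SVP in the gas phase; both reaction energies are defined alike: the difference between the separate, relaxed molecules of the two sides, with the left-hand side subtracted; zero-point correction means adding, for each molecule, the energy that its harmonic vibrations keep at absolute zero.

In electronic energy the tert-butyl member shows a reaction energy of -52.2 kcal/mol, the (trimethylsilyl)methyl member one of -56.0 kcal/mol: a difference of 3.8 kcal/mol, and the (trimethylsilyl)methyl member lies lower.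

For the reaction energy in the zero-point-corrected energy the calculation returns -47.1 kcal/mol for the tert-butyl member and -51.1 kcal/mol for the (trimethylsilyl)methyl member: a difference of 4.0 kcal/mol, and the (trimethylsilyl)methyl member lies lower.

Subtracting the tert-butyl member's reaction energy from the (trimethylsilyl)methyl member's gives the energy of a formal exchange: the (trimethylsilyl)methyl member's reaction forwards, the tert-butyl member's backwards.

The step from electronic energy to the zero-point-corrected energy changes the reaction energy of the tert-butyl member by +5.1 kcal/mol and that of the (trimethylsilyl)methyl member by +4.9 kcal/mol; the difference was -3.8 kcal/mol and becomes -4.0 kcal/mol: a change of 0.2 kcal/mol.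

For this class the count runs over 490 pairs, which draw on 505 reactions: 0.2 kcal/mol is the median size of a difference's change, 4.1 kcal/mol that of a reaction energy's shift; in eight pairs out of ten the change is 0.4 kcal/mol or less; a lower member can be named in electronic energy in 350 pairs: in the zero-point-corrected energy the same member is lower in 336, the other in none, and the call is too close in 14; this pair was itself counted.

For one more pair from the class, take the difference in the zero-point-corrected energy to be its value in electronic energy: within 0.4 kcal/mol of that value eight times out of ten; the lower member stays the lower in 336 of 350 pairs that can be ranked; the 0.2 kcal/mol of a difference compares with 4.1 kcal/mol for a reaction energy on its own: at least double; the counts compare one setting with the other and give no verdict on the harmonic treatment.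

In this pair the difference changes by 0.2 kcal/mol, within the rule's 0.4 kcal/mol; and the (trimethylsilyl)methyl member keeps the lower reaction energy from electronic energy to the zero-point-corrected energy.

How often such an estimate holds was counted on some computed cases of the class; for further cases it may hold less often.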